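Start with the groups around the reacting atoms in `c1csc([C:6]#[N+:4][O-:9])c1.C[C:2]#[C:3]Br>>C[c:2]1[c:6](-c2cccs2)[n:4][o:9][c:3]1Br`. On the left, C6 carries a thiophene ring and is triple-bonded to N4, and N4 in turn carries O9. As drawn, N4 bears a formal positive charge and O9 a formal negative one. In the partner, C2 carries a methyl group, C3 carries a bromine atom, and a triple bond joins the two carbons. What has to happen to reach the product? Two bonds form: C6-C2 joins the carbon bearing the thiophene ring to the carbon bearing the methyl group, and O9-C3 puts the oxygen on the carbon bearing the bromine. Now follow the drawn product round: C2, C6, N4, O9 and C3 make a ring of five atoms, and the three groups stay on their carbons.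

The step drawn here, read from left to right, is a 1,3-dipolar cycloaddition of a nitrile oxide to an alkyne.

You can now ask two things. How high is the climb to the saddle point? And is that one number, or can you quote several for the same structure?

The setting, unless another is named: electronic energy, ωB97M-V/def2-TZVP//B3LYP-D3(BJ)/def2-SVP, the gas phase, with a barrier measured from the separated molecules. For this saddle point, the calculation gives a 17.0 kcal/mol barrier above the separated molecules, in electronic energy at ωB97M-V/def2-TZVP//B3LYP-D3(BJ)/def2-SVP in the gas phase.

What about other levels of theory on the same geometries? Keeping the structures of the saddle point and of the minima on both sides as B3LYP-D3(BJ)/def2-SVP gave them, the barrier in electronic energy above the separated molecules in the gas phase is 13.2 kcal/mol at B3LYP-D3(BJ)/def2-SVP, 20.8 kcal/mol at M06-2X/def2-TZVP, 19.9 kcal/mol at ωB97X-D/def2-TZVP and 17.0 kcal/mol at ωB97M-V/def2-TZVP. How does each shift look against the level that produced the geometries? Take one of the two: set against B3LYP-D3(BJ)/def2-SVP, M06-2X/def2-TZVP//B3LYP-D3(BJ)/def2-SVP raises the barrier, counted from the separated molecules, by 7.6 kcal/mol; both barriers are in electronic energy in the gas phase. And the other one? Set against B3LYP-D3(BJ)/def2-SVP, ωB97X-D/def2-TZVP//B3LYP-D3(BJ)/def2-SVP raises the barrier, counted from the separated molecules, by 6.7 kcal/mol; both barriers are in electronic energy in the gas phase.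

Where does the step lead, once the ring is closed? The step has a reaction energy that comes to -81.2 kcal/mol between the minima at the two ends of the path, in electronic energy at ωB97M-V/def2-TZVP//B3LYP-D3(BJ)/def2-SVP in the gas phase. It also has a reaction energy that comes to -74.6 kcal/mol between the minima at the two ends of the path, in electronic energy at B3LYP-D3(BJ)/def2-SVP in the gas phase.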